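`C/[CH:9]=[N+:5](/C)[O-:8].FC(F)(F)[N:7]=[CH2:4]>>C[C@H:9]1[N:5](C)[O:8][CH2:4][N:7]1C(F)(F)F`

`C/[CH:9]=[N+:5](/C)[O-:8].N#CC[N:7]=[CH2:4]>>C[C@@H:9]1[N:5](C)[O:8][CH2:4][N:7]1CC#N`

One class holds both reactions shown: taken from left to right as drawn, either one is a 1,3-dipolar cycloaddition of a nitrone to an imine.

Same in both: the left-hand side holds the same nitrone. C9 bears a methyl group and a hydrogen, N5 bears a methyl group and the formal positive charge, and O8 carries the formal negative charge. Its partner on the left is an imine with a methylene end, C4, double-bonded to N7. The right-hand side of each reaction is one molecule, a five-membered ring of C9, N5, O8, C4 and N7, and no formal charges remain on it. Note for later: the right-hand side has two new bonds in both reactions, C9-N7 and O8-C4. C9-N5 drops to a single bond, and N7-C4 drops to a single bond. No bonded pair of atoms on the left comes apart. One group is changed, and it stands on N7 on both sides, directly on an atom whose bonds change. The trifluoromethyl member has the trifluoromethyl group there. The cyanomethyl member has the cyanomethyl group there, with its methylene carbon bonded to N7 and the cyano group one atom beyond it. On the left N7 holds that group and the double bond to C4; on the right it holds that group, C4 and C9.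

What is compared throughout is the reaction energy at B3LYP-D3(BJ)/def2-SVP in the gas phase; reaction energies are ranked with their signs, the more negative being the lower, and not ranked at 1.0 kcal/mol or less apart; right-hand side less left-hand side, taken between the separate, relaxed molecules of the two sides: that is either member's reaction energy; neither kind of energy has structures of its own: structures and harmonic frequencies are those of B3LYP-D3(BJ)/def2-SVP; in the zero-point-corrected energy each molecule's electronic energy is raised by the zero-point energy of its harmonic vibrations.

In electronic energy the trifluoromethyl member shows a reaction energy of -28.3 kcal/mol, the cyanomethyl member one of -24.8 kcal/mol: the trifluoromethyl member is lower in reaction energy by 3.5 kcal/mol.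

The reaction energies in the zero-point-corrected energy are -24.0 kcal/mol (the trifluoromethyl member) and -20.3 kcal/mol (the cyanomethyl member); the difference comes to 3.7 kcal/mol, and the lower value belongs to the trifluoromethyl member.

On paper, the cyanomethyl member's reaction forwards and the trifluoromethyl member's backwards add up to an exchange, whose energy is the cyanomethyl member's reaction energy less the trifluoromethyl member's.

Between electronic energy and the zero-point-corrected energy the shifts in reaction energy are +4.3 kcal/mol for the trifluoromethyl member, +4.5 kcal/mol for the cyanomethyl member; the difference reads +3.5 kcal/mol in electronic energy and +3.7 kcal/mol in the zero-point-corrected energy and so changes by 0.2 kcal/mol.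

For this class the count runs over 30 pairs, which draw on 44 reactions: a pair's difference changes by a median of 0.3 kcal/mol, against 4.3 kcal/mol for a reaction energy alone, both as sizes; in eight pairs out of ten the change is 0.4 kcal/mol or less; for the 23 pairs that can be ranked in electronic energy, the ranking in the zero-point-corrected energy is the same in 21, reversed in none and too close to call in 2; this pair was itself counted.

Looking ahead to the next pair of this class, take the difference as it stands in electronic energy and use that value in the zero-point-corrected energy: eight pairs out of ten stay within 0.4 kcal/mol; of the 23 ranked pairs the ranking survives in 21; the 0.3 kcal/mol of a difference compares with 4.3 kcal/mol for a reaction energy on its own: at least double; agreement between the two settings is counted; the accuracy of the harmonic treatment is a separate matter.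

Carried over unchanged, this pair's difference would be off by 0.2 kcal/mol, within the 0.4 kcal/mol allowed; the ranking is the same both times: the trifluoromethyl member lies lower in electronic energy and in the zero-point-corrected energy.

How often such an estimate holds was counted on some computed cases of the class; for further cases it may hold less often.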